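The bonds to be made in `[CH:3]#[N+:2][CH2-:7].C[C:9]#[C:5]c1ccccc1Cl>>C[C:9]1=[C:5](c2ccccc2Cl)[CH:3]=[N:2][CH2:7]1` are two, C3-C5 and C7-C9, and none is to be broken. The step drawn here, read from left to right, is a 1,3-dipolar cycloaddition of a nitrile ylide to an alkyne. The ylide is a chain of three heavy atoms: C3 carries one hydrogen and is triply bonded to N2, which bears a formal positive charge, and N2 is singly bonded to C7, a methylene end with a formal negative charge. The alkyne has its triple bond between C5 and C9. C5 carries a phenyl ring with a chlorine atom on the ring carbon next to the point of attachment, and C9 carries a methyl group. The product is a neutral five-membered ring made of C3, C5, C9, C7 and N2, in which C5-C9 is a double bond, and the carbon-nitrogen link at C3 is a double bond as well. The geometries come from B3LYP-D3(BJ)/def2-SVP; the barriers, electronic energies in the gas phase, count from the separated molecules. The barrier of this step: 7.7 kcal/mol at B3LYP-D3(BJ)/def2-SVP; 9.5 kcal/mol at B3LYP-D3(BJ)/def2-TZVP; the move, +1.8 kcal/mol. Over 415 steps of the class, computed alike, that change has a median of +1.6 kcal/mol; its middle eight tenths run from +1.3 kcal/mol to +2.2 kcal/mol: this step lies inside that span. For a next step of this class computed alike, add the class's median to its barrier at B3LYP-D3(BJ)/def2-SVP and allow 0.6 kcal/mol either way for the barrier at B3LYP-D3(BJ)/def2-TZVP: in the class itself that held for eight of ten or more of the steps. If nothing is added, this step's barrier at B3LYP-D3(BJ)/def2-SVP is 1.8 kcal/mol off the one at B3LYP-D3(BJ)/def2-TZVP; with the median added the sum reads 9.3 kcal/mol and misses by 0.2 kcal/mol: within the allowance. This step belongs to the 415 steps counted.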